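What exactly does "the barrier" mean for this step, and how high is it?

Let us read the drawing first: `n1(c(ccc1)[C:6](=[CH2:8])N(Cc1ccccc1)C)C.C[C:7](C)C>>c1c([C:6](N(Cc2ccccc2)C)[CH2:8][C:7](C)(C)C)n(cc1)C`. C6 carries a nitrogen bearing a methyl and a benzyl group, and it also carries a pyrrole ring whose own nitrogen bears a methyl group. C8 is the methylene carbon, with two hydrogens. C7 is the radical carbon of the tert-butyl radical and carries three methyl groups. On the right, C8-C7 is a new bond, C8-C6 becomes single, and the unpaired electron is drawn on C6.

What happens here is an addition of a carbon radical to the methylene carbon of a vinyl arene.

The forecaster reasoned that the step should release energy because a carbon-carbon sigma bond would replace a pi bond. It expected the amino nitrogen and the pyrrole ring to stabilize the new radical at C6. The forecaster thought that conjugation in the reactant would be lost, and it expected the new bond to a quaternary carbon to be weakened. It also reasoned that the amino group and the pyrrole ring could not both stay planar at the radical centre.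

The forecaster reasoned that the barrier should reflect a strongly exothermic step with an early transition state and a long forming bond. It expected scant charge-transfer help, since a nucleophilic radical would meet an electron-rich alkene. The forecaster argued that radical delocalization and the unsubstituted end at C8 should assist the addition, and it expected dispersion attraction between the partners to lower the energy of the transition state.

Now the barrier itself.

Barriers start from the isolated molecules, as gas-phase electronic energy, save where noted.

The origin of energies and structures is the neural network potential OrbMol v2.

The transition state of this step has a 3.2 kcal/mol barrier, in electronic energy, above the isolated molecules. The path started from a single starting conformer.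

The blind guess of 5.0 kcal/mol for the barrier in electronic energy above the isolated molecules turned out 1.8 kcal/mol too high.

Next comes the kind of energy. The treatment of low modes after Grimme gives each vibration an entropy between that of a harmonic oscillator and that of a free rotor, closer to the rotor the softer the vibration, while zero-point energy and enthalpy stay harmonic.

The free-energy count gives a 17.1 kcal/mol barrier, in free energy (low modes treated after Grimme, 298 K, 1 atm), above the separate molecules.

Free energy instead of electronic energy lifts the barrier from the separated molecules by 13.9 kcal/mol.

A barrier also needs a zero, and this step offers two.

The electronic barrier is 4.9 kcal/mol higher from the complex of the two partners than from the separate molecules.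

The electronic count on that zero gives an 8.1 kcal/mol barrier, in electronic energy, above the complex of the two partners.

The free-energy count gives a 10.1 kcal/mol barrier, in free energy, above the two partners' complex.

Finally, look at where the step leads.

The step has a -29.9 kcal/mol reaction energy, in electronic energy, between the isolated, relaxed molecules of the two sides.

It also has a -25.0 kcal/mol reaction energy, in electronic energy, between the path's two minima (counted from the reactants' complex, not from the separated molecules).

The blind forecast of -26.0 kcal/mol for the reaction energy in electronic energy between the isolated, relaxed molecules of both sides came out 3.9 kcal/mol too high. The potential mimics ωB97M-V in def2-TZVPD. One shift fitted to DFT on steps of this kind raised the energy of the separated reactants by four tenths of a kcal/mol.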